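At the reactant end of the path there is one allylic sulfoxide, `[CH2:2]=[CH:6][CH2:5][S@@:7](=[O:8])COC`, and I read it the way I read any substrate: what hangs on what. S7 carries O8, a methoxymethyl group and an allyl chain. That chain is joined to sulfur through C5, runs on to C6, and ends in the double bond between C6 and C2. The step as drawn is `COC[S@@:7]([CH2:5][CH:6]=[CH2:2])=[O:8]>>COC[S:7][O:8][CH2:2][CH:6]=[CH2:5]`. As drawn, from left to right, this step is a [2,3]-sigmatropic rearrangement of an allylic sulfoxide or selenoxide (the Mislow-Evans type).

Now compare the two sides atom by atom. The methoxymethyl group stands on S7 on both sides, so nothing happens to it in the drawing. S7 goes from three neighbours to two, and O8 goes from one neighbour to two. The allyl group has changed its point of attachment: it hung on sulfur through C5, and it hangs on oxygen through C2.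

C2-O8 forms. C5-S7 breaks. C6-C5 rises to a double bond. C2-C6 drops to a single bond, and so does S7-O8. The atoms C2, C6, C5, S7 and O8 are the reacting atoms, and at the transition state they form a ring of five atoms.

To go along the path I need to know what its figures mean. What follows is electronic energy at B3LYP-D3(BJ)/def2-SVP in the gas phase, with each barrier counted from the minimum at the reactant end of the path, wherever nothing else is named. Likewise, by bond order is meant the Wiberg bond order in the IAO basis, by charge the IAO charge.

Two pairs of atoms are the ones to watch, C2 with O8 and C5 with S7. 3% into the stretch of the path in which the bonds change, the electronic energy at B3LYP-D3(BJ)/def2-SVP in the gas phase stands at 3.5 kcal/mol above the minimum at the reactant end of the path; C2-O8 is 2.60 Å long (bond order 0.07), C5-S7 is 1.97 Å long (0.74).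

Where does the transition state lie? 52% of the stretch of the path in which the bonds change lies before the transition state.

How high does it stand? The climb comes out as a 14.5 kcal/mol barrier at B3LYP-D3(BJ)/def2-SVP in the gas phase, in electronic energy, above the minimum at the reactant end of the path. Beside it stands a 26.6 kcal/mol barrier at ωB97M-V/def2-TZVP//B3LYP-D3(BJ)/def2-SVP in the gas phase, in electronic energy, above the minimum at the reactant end of the path. The path runs in one stage.

How far have the forming and breaking bonds come at the transition state? The two forming and breaking bonds have made 48% of their change in bond order at the transition state, on average: by that measure (under 40% early, over 60% late) it is central; where it lies on the way, in per cent of the stretch, is another measure.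

Then I go back to the same two pairs, C2 with O8 and C5 with S7. 96% into the stretch of the path in which the bonds change, the electronic energy at B3LYP-D3(BJ)/def2-SVP in the gas phase stands at 1.1 kcal/mol above the minimum at the reactant end of the path; C2-O8 is 1.48 Å long (bond order 0.89), C5-S7 is 2.86 Å long (0.05).

At 96% of that stretch the path is not yet at its end: the energy there lies 13.4 kcal/mol above the minimum at the product end of the path. The whole step carries a -12.3 kcal/mol reaction energy at B3LYP-D3(BJ)/def2-SVP in the gas phase, in electronic energy, between the minima at the two ends of the path. The def2-SVP basis is too small for the bonds of oxidised sulfur. This step's reaction energy is better taken from ωB97M-V/def2-TZVP, which on the same geometries gives -2.4 kcal/mol. In solution an allylic sulfoxide is as a rule more stable than its sulfenate, so that rearrangement usually runs slightly uphill.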